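Notes to self, starting at the reactant end, where every bond is still as drawn. The reactant is `[H]/N=C\[C:5](=O)[O:4][CH2:8][CH2:3]O`. It is an ester: the acyl carbon C5 carries a carbonyl oxygen, the imine carbon, and the ester oxygen O4. O4 is bonded to the methylene C8, C8 to the methylene C3, and C3 bears the hydroxyl group. The products are `[O:4]=[CH2:8]` and `[H]/N=C\[C:5](=O)[CH2:3]O`.

Reading the bonds off the two sides: C3-C5 forms, C8-C3 breaks, C5-O4 breaks. C8-O4 is drawn single in the reactant and double in formaldehyde, so C8-O4 rises to a double bond. The net result is that the O4 and C8 unit leaves the chain and C3 ends up directly on the acyl carbon. The reacting atoms C5, O4, C8 and C3 form a ring of four atoms at the transition state.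

Questions to carry along the path. How high is the barrier? Where on the path does the transition state lie? Do the three bonds change in one go or in separate stages? Which of C3-C5 and C8-C3 has come further at the top?

Conventions, so I don't mix things up when I reread this: what follows is electronic energy at B3LYP-D3(BJ)/def2-SVP in the gas phase wherever nothing else is named, with each barrier counted from the minimum at the reactant end of the path. Also, charges are IAO charges and bond orders are Wiberg bond orders in the IAO basis.

The stop nearest the reactant end. The things to look at are the distance between C3 and C5 across the ring and the state of the two bonds that have to go. In the calculation, 26% into the stretch of the path in which the bonds change, the electronic energy at B3LYP-D3(BJ)/def2-SVP in the gas phase stands at 56.4 kcal/mol above the minimum at the reactant end of the path; C3-C5 is 2.33 Å long (bond order 0.06), C8-C3 is 1.92 Å long (0.82), C5-O4 is 1.42 Å long (0.90).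

Next, the top of the profile. Its location: the transition state comes at 59% of the stretch of the path in which the bonds change. By the other yardstick, judged by how far the bond changes have come, the transition state is central. For the height, the path's own level gives a barrier of 93.6 kcal/mol in electronic energy above the minimum at the reactant end of the path at B3LYP-D3(BJ)/def2-SVP in the gas phase. A single point on the same geometry yields a barrier of 96.1 kcal/mol in electronic energy above the minimum at the reactant end of the path at ωB97M-V/def2-TZVP//B3LYP-D3(BJ)/def2-SVP in the gas phase.

Now the question of stages: along the path the bonds change in one stage. The midpoints of the individual bonds are worth noting one by one. C8-C3 reaches half of its change at 48% of the stretch of the path in which the bonds change. C5-O4 reaches half of its change at 53% of that stretch. C3-C5 reaches half of its change at 61% of that stretch. For the comparison at the saddle point that I asked about, at the transition state, C3-C5 is less advanced than C8-C3.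

Last stop, on the product side of the top. What to check here is how much remains of the two old bonds to the departing formaldehyde unit, and how C3 now stands toward C5. The computed path says that 77% into the stretch of the path in which the bonds change, the electronic energy at B3LYP-D3(BJ)/def2-SVP in the gas phase stands at 81.0 kcal/mol above the minimum at the reactant end of the path; C3-C5 is 1.83 Å long (bond order 0.72), C8-C3 is 2.35 Å long (0.09), C5-O4 is 1.92 Å long (0.21).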